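The first thing a forecaster would weigh in `COC(=O)[N:4]=[N+:5]=[N-:9].CCC/[CH:3]=[CH:6]\C>>CCC[C@H:3]1[N:4](C(=O)OC)[N:5]=[N:9][C@H:6]1C` is the ester group on N4. The step drawn here, read from left to right, is a 1,3-dipolar cycloaddition of an azide to an alkene. Partner A is `COC(=O)[N:4]=[N+:5]=[N-:9]`, which bears N4, N5 and N9, and partner B is `C/[CH:6]=[CH:3]\CCC`, which bears C3 and C6. Read from the drawing alone, N4 carries the ester group and stands at one end of the three-nitrogen chain, with N9 at the other. C3 bears the propyl chain and C6 the methyl group. Two bonds must form, N4-C3 and N9-C6, so a ring of five atoms closes through C3, N4, N5, N9 and C6. In the drawing N4-N5 and C3-C6 each drop to a single bond.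

The forecaster reasoned that the ester group would leave the azide poor in electrons. It reasoned that the filled pi orbital of the alkene should then donate into the empty orbital of the azide. The forecaster thought that this empty orbital would be concentrated on N9, which should make N9 the more electrophilic end. The forecaster argued that the ester group should also draw density away from N4 and retard formation of N4-C3. The alkene was thought to be nearly symmetric electronically, so the azide alone should set the difference between the two ends. From all this one would expect N9-C6 to be the shorter of the two forming bonds at the transition state and N4-C3 to be noticeably longer. The forecaster pictured an azide that would have to bend and an alkene that would have to pyramidalize before much bonding could be gained. The forecaster judged that an alkene with two alkyl groups should be no strong donor. The forecaster inferred a value for the barrier from these costs. It expected both forming bonds to stay well beyond their final lengths and the pi systems to be already perturbed. The forecaster concluded that an exothermic reaction of this kind should have a central transition state.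

In the calculation, along the path the bonds change in one stage. The optimised saddle point has N4-C3 measuring 2.22 Å at the transition state. The forecast of 2.35 Å for N4-C3 proved 0.13 Å too long, which counts as a hit. The other forming bond appears as N9-C6 measuring 2.12 Å. The forecast of 2.10 Å for N9-C6 proved 0.02 Å too short, which counts as a hit. The closed ring has N4-C3 measuring 1.48 Å at the product end of the path and N9-C6 measuring 1.49 Å.

The frontier orbitals of the separate molecules come next. The calculation places the HOMO of partner B at -6.6 eV at B3LYP-D3(BJ)/def2-SVP and the LUMO of partner A at -1.5 eV at B3LYP-D3(BJ)/def2-SVP. Opposite them stand the HOMO of partner A at -8.1 eV at B3LYP-D3(BJ)/def2-SVP and the LUMO of partner B at 0.6 eV at B3LYP-D3(BJ)/def2-SVP. The gap from the HOMO of partner A to the LUMO of partner B at B3LYP-D3(BJ)/def2-SVP, 8.7 eV, is larger than the gap from the HOMO of partner B to the LUMO of partner A at B3LYP-D3(BJ)/def2-SVP, 5.1 eV.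

Energies now enter. The setting, unless another is named: electronic energy, ωB97M-V/def2-TZVP//B3LYP-D3(BJ)/def2-SVP, the gas phase, with a barrier measured from the separated molecules. Deforming the two molecules into their saddle-point shapes is the first cost to consider. The electronic distortion energy of partner A at B3LYP-D3(BJ)/def2-SVP in the gas phase, 23.7 kcal/mol, is larger than that of partner B, 7.4 kcal/mol. Set against that cost is an electronic interaction energy of -18.7 kcal/mol between the two distorted partners at the transition state at B3LYP-D3(BJ)/def2-SVP in the gas phase. The overall step delivers a -33.3 kcal/mol reaction energy between the separate, relaxed molecules of the two sides, in electronic energy at ωB97M-V/def2-TZVP//B3LYP-D3(BJ)/def2-SVP in the gas phase. For the climb itself, the calculation yields a barrier of 12.3 kcal/mol above the separated molecules, in electronic energy at B3LYP-D3(BJ)/def2-SVP in the gas phase. A second evaluation of the climb comes to a barrier of 19.7 kcal/mol above the separated molecules, in electronic energy at ωB97M-V/def2-TZVP//B3LYP-D3(BJ)/def2-SVP in the gas phase. The blind forecast of 21.0 kcal/mol for the barrier in electronic energy above the separated molecules at ωB97M-V/def2-TZVP//B3LYP-D3(BJ)/def2-SVP in the gas phase proved 1.3 kcal/mol too high, which counts as a hit.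

What remains is where the saddle point lies along the path. Bond orders are Wiberg bond orders in the IAO basis and charges are IAO charges, at B3LYP-D3(BJ)/def2-SVP. The new bonds appear as N4-C3 with a bond order of 0.28 at the transition state and N9-C6 with a bond order of 0.37. Beside them stand N4-N5 with a bond order of 1.35, C3-C6 with a bond order of 1.51 and N5-N9 with a bond order of 2.13. N4-C3 stands at 29% of its change in bond order, while N9-C6 stands at 38% of its change in bond order. The two forming bonds have made 33% of their change in bond order on average, and the calculation reports a synchronicity of 0.88 at the transition state. The blind forecast that the transition state would be central does not hold: the transition state is early.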